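Start with the groups around the reacting atoms in `FC(F)[C:7]#[N+:5][S-:3].COC(=O)[C:8](SC)=[CH2:2]>>COC(=O)[C@:8]1(SC)[C:7](C(F)F)=[N:5][S:3][CH2:2]1`: C7 carries a difluoromethyl group, C8 carries a methylthio group and a methyl ester group, and C2 is a methylene end. As drawn, from left to right, this step is a 1,3-dipolar cycloaddition of a nitrile sulfide to an alkene. The nitrile sulfide is a chain of C7, N5 and S3, with a triple bond C7-N5, a formal plus charge on N5 and a formal minus charge on S3. The alkene is a methyl ester of acrylic acid with the methylthio group on C8, and its double bond is C8-C2. The product is one neutral molecule built on a five-membered ring of C8, C7, N5, S3 and C2. Two bonds are new: C7-C8 joins the nitrile carbon to the alkene carbon that bears the ester, and S3-C2 joins the sulfur to the methylene end. No two atoms lose their connection outright. C8-C2 drops to a single bond, and C7-N5 is a double bond in the product. C8 now holds four different groups and is drawn as a stereocentre.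

The geometries come from B3LYP-D3(BJ)/def2-SVP and stay the same at both levels; the comparison is of electronic energies in the gas phase; a reaction energy is the difference between the separate, relaxed molecules of the two sides. At B3LYP-D3(BJ)/def2-SVP this step's reaction energy is -48.0 kcal/mol; at B3LYP-D3(BJ)/def2-TZVP it is -43.0 kcal/mol: the reaction energy shifts by +5.0 kcal/mol. In this class, with 792 steps counted, the median shift is +3.6 kcal/mol and eight of ten fall between +2.7 kcal/mol and +4.7 kcal/mol; this step is among those counted and lies over that span. As to a further step of the class, the estimate of the reaction energy at B3LYP-D3(BJ)/def2-TZVP is the value at B3LYP-D3(BJ)/def2-SVP plus 3.6 kcal/mol, with a margin of 1.1 kcal/mol, as far as that span reaches from the median; that margin is on the change of level alone. On this step: -48.0 kcal/mol plus 3.6 kcal/mol gives -44.4 kcal/mol, against -43.0 kcal/mol at B3LYP-D3(BJ)/def2-TZVP, a gap of 1.4 kcal/mol, outside the margin. This step's reaction energy is better taken from ωB97M-V/def2-TZVP, which on the same geometries gives -55.5 kcal/mol.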